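The groups at the reacting atoms can be read off the reaction as drawn, `C/[N:1]=[N+:2](\C)[N-:8]C1CC1.FC(F)[C:4]#[CH:7]>>C[N:1]1[N:2](C)[N:8](C2CC2)[CH:7]=[C:4]1C(F)F`. As drawn, from left to right, this step is a 1,3-dipolar cycloaddition of an azimine to an alkyne. The azimine is a chain of three nitrogen atoms, each bearing one carbon substituent: a methyl group on N1, a methyl group on N2 in the middle, and a cyclopropyl group on N8. A double bond joins N1 to N2, N2 carries the formal positive charge, and N8 carries the formal negative charge. In the alkyne, C7 bears a hydrogen atom and C4 bears a difluoromethyl group. Two bonds form: N1-C4 joins the methyl-bearing end of the chain to the carbon with the difluoromethyl group, and N8-C7 joins the cyclopropyl-bearing end to the carbon with the hydrogen atom. N1-N2 drops to a single bond, and C4-C7 changes from a triple bond to a double bond. The product carries no formal charges, and N1, N2, N8, C7 and C4 are the atoms of its new ring. One level serves throughout, B3LYP-D3(BJ)/def2-SVP, and the energies are electronic; every structure stays as optimised in the gas phase; a solvent model changes the energy alone; as its zero a barrier has the separated molecules. This step has a barrier of 6.7 kcal/mol in the gas phase and one of 10.7 kcal/mol in a conductor-like polarizable continuum model of acetonitrile; that makes a shift of +4.0 kcal/mol. Across the 406 steps counted in this class, a median shift of +3.6 kcal/mol is found, and a span of +1.4 kcal/mol to +5.9 kcal/mol for eight of ten; this step belongs to those counted and lies within that span. With a further step of the class in view, the barrier in the gas phase plus 3.6 kcal/mol serves as the estimate of the one in the conductor-like model of acetonitrile; that estimate has a margin of 2.3 kcal/mol (so far does the span reach from its median); the margin is on the shift alone, not on how true the continuum model is; at 2.3 kcal/mol the margin is over half of the median's 3.6 kcal/mol: the rule says which way the barrier shifts rather than how far. On the present step 6.7 kcal/mol plus 3.6 kcal/mol comes out at 10.3 kcal/mol, beside 10.7 kcal/mol computed in the conductor-like model of acetonitrile, and that leaves 0.4 kcal/mol, inside the margin; without the 3.6 kcal/mol of the rule the gap is 4.0 kcal/mol.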